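`C[N:4]=[N+:2]=[N-:7].COc1cccc([C:3]#[CH:8])c1>>COc1cccc(-[c:3]2[n:7][n:2][n:4](C)[cH:8]2)c1`

`C[N:4]=[N+:2]=[N-:7].Fc1c(F)c(F)c([C:3]#[CH:8])c(F)c1F>>C[n:4]1[n:2][n:7][c:3](-c2c(F)c(F)c(F)c(F)c2F)[cH:8]1`

Each of the two reactions drawn here, read from left to right, is a 1,3-dipolar cycloaddition of an azide to an alkyne.

Same in both members: the azide is methyl azide, a chain of three nitrogens N4, N2, N7, with the methyl group on N4, a formal plus charge on N2 and a formal minus charge on N7. The alkyne is terminal in both, with a triple bond between C3 and C8, hydrogen on C8 and an aryl ring on C3. Two bonds form, N4-C8 and N7-C3, and they join the two ends of the azide chain to the two alkyne carbons. No bond breaks as drawn: the nitrogen chain stays whole, and C3 stays joined to C8.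

The one thing changed is the aryl ring. In the 3-methoxyphenyl member it is a benzene ring with a methoxy group meta to the ring carbon attached to C3. In the pentafluorophenyl member it is a benzene ring with fluorine on all five other ring carbons. Either way, the changed group is bonded directly to C3, an atom of the new N7-C3 bond.

Each product is a triazole, a ring of five atoms running N4, N2, N7, C3, C8 and back to N4, with the methyl group on N4, hydrogen on C8 and the member's aryl ring on C3.

Both kinds of energy rest on the geometries computed at B3LYP-D3(BJ)/def2-SVP, and the harmonic frequencies are computed there too; no lower barrier is named where the two lie within 1.0 kcal/mol; the barriers are given at B3LYP-D3(BJ)/def2-SVP, in the gas phase, all of them; the zero of both barriers is the separated molecules; for the free energies every molecule counts as an ideal gas at 1 atm and 298.15 K; two freely moving molecules have become one body at the saddle point, which trades translation and rotation for vibration, and the free energy counts this trade where the electronic energy does not.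

In electronic energy, the 3-methoxyphenyl member has a barrier of 14.9 kcal/mol and the pentafluorophenyl member one of 13.5 kcal/mol; the pentafluorophenyl member's is the lower by 1.4 kcal/mol.

In free energy one finds a barrier of 27.2 kcal/mol for the 3-methoxyphenyl member and of 25.7 kcal/mol for the pentafluorophenyl member, a gap of 1.5 kcal/mol with the pentafluorophenyl member as the lower.

The 3-methoxyphenyl member's barrier moves by +12.3 kcal/mol from electronic energy to free energy, the pentafluorophenyl member's by +12.2 kcal/mol; the pentafluorophenyl member's barrier less the 3-methoxyphenyl member's makes a gap of -1.4 kcal/mol before the change and of -1.5 kcal/mol after, a move of 0.1 kcal/mol.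

Across 420 counted pairs of 327 reactions in this class, the median size of a barrier's move is 12.5 kcal/mol, that of a gap's move 0.5 kcal/mol; 1.0 kcal/mol or less is the move of eight gaps in ten; where the gap is called in electronic energy, in 226 pairs, the order holds in free energy in 165, turns in 3 and is too close to call in 58; this pair is one of those counted.

With a further pair of the class in view, the estimate of the gap in free energy is the gap in electronic energy, to within 1.0 kcal/mol in eight cases of ten; the barriers themselves move at least twice as far: 12.5 kcal/mol in the median against 0.5 kcal/mol; none of these numbers says how accurate the harmonic treatment is.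

The gap of this pair moves by 0.1 kcal/mol, which lies within the 1.0 kcal/mol that covers eight cases of ten; the order of the two holds, with the pentafluorophenyl member the lower in electronic energy as in free energy.

How often such an estimate holds was counted on some computed cases of the class; for further cases it may hold less often.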